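`COC(=O)[C:6]([CH2:4][C@H:8](F)[CH:9]=[CH2:7])=[CH2:3]`

The reactant already marks out the atoms that matter. C6 carries the methyl ester group and is doubly bonded to the methylene end C3; it is also bonded to the methylene carbon C4. C4 is bonded to C8, a stereocentre bearing the fluorine atom and a vinyl group, whose inner carbon is C9 and whose terminal methylene is C7. The ester group thus stands on the middle atom of the unit C3, C6, C4, and the fluorine on an end atom of the unit C8, C9, C7.

The step as drawn is `COC(=O)[C:6]([CH2:4][C@H:8](F)[CH:9]=[CH2:7])=[CH2:3]>>COC(=O)[C:6](=[CH2:4])[CH2:3][CH2:7]/[CH:9]=[CH:8]/F`. As drawn, from left to right, this step is a Cope rearrangement. C7-C3 forms as a new bond and C8-C4 breaks. In the same step C9-C8 rises to a double bond and C4-C6 rises to a double bond, while C7-C9 drops to a single bond and C6-C3 drops to a single bond. At the saddle point, the calculation has the reacting atoms in a ring of six atoms, a chair.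

How high is the barrier of this step? How far does that number move with the kind of energy, and how far with the level of theory?

The setting, unless another is named: electronic energy, ωB97M-V/def2-TZVP//B3LYP-D3(BJ)/def2-SVP, the gas phase, with a barrier measured from the reactant at its lowest located minimum. The step faces a 35.6 kcal/mol barrier at ωB97M-V/def2-TZVP//B3LYP-D3(BJ)/def2-SVP in the gas phase, in electronic energy, above the reactant at its lowest located minimum. This bare electronic energy is the first rung of a ladder of kinds of energy. Next comes a 35.3 kcal/mol barrier at ωB97M-V/def2-TZVP//B3LYP-D3(BJ)/def2-SVP in the gas phase, in electronic energy with zero-point energy, above the reactant at its lowest located minimum. The following rung holds a 34.5 kcal/mol barrier at ωB97M-V/def2-TZVP//B3LYP-D3(BJ)/def2-SVP in the gas phase, in enthalpy, above the reactant at its lowest located minimum.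

The free energy of activation is the difference in Gibbs free energy between the transition state and the reactant at a stated temperature and standard state, the quantity that enters the rate constant of transition-state theory. For this saddle point the calculation arrives at a 36.9 kcal/mol barrier at ωB97M-V/def2-TZVP//B3LYP-D3(BJ)/def2-SVP in the gas phase, in free energy (harmonic, 1 atm), above the reactant at its lowest located minimum. The treatment of the low modes brings a 36.3 kcal/mol barrier at ωB97M-V/def2-TZVP//B3LYP-D3(BJ)/def2-SVP in the gas phase, in free energy (low modes after Grimme, 1 atm), above the reactant at its lowest located minimum. With the standard state changed, the two figures become a 36.9 kcal/mol barrier at ωB97M-V/def2-TZVP//B3LYP-D3(BJ)/def2-SVP in the gas phase, in free energy (harmonic, 1 M), above the reactant at its lowest located minimum and a 36.3 kcal/mol barrier at ωB97M-V/def2-TZVP//B3LYP-D3(BJ)/def2-SVP in the gas phase, in free energy (low modes after Grimme, 1 M), above the reactant at its lowest located minimum.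

The same geometries can also be taken through other levels of theory. The barrier in electronic energy above the reactant at its lowest located minimum in the gas phase, always with the saddle point and the minima on both sides as optimised at B3LYP-D3(BJ)/def2-SVP, comes to 29.7 kcal/mol at B3LYP-D3(BJ)/def2-SVP, 31.0 kcal/mol at B3LYP-D3(BJ)/def2-TZVP, 33.0 kcal/mol at M06-2X/6-311+G(d,p), 31.4 kcal/mol at M06-2X/6-31G(d) and 35.6 kcal/mol at ωB97M-V/def2-TZVP. Each can be set against the level at which the geometries were optimised. For the first comparison, in electronic energy in the gas phase, the change from B3LYP-D3(BJ)/def2-SVP to B3LYP-D3(BJ)/def2-TZVP//B3LYP-D3(BJ)/def2-SVP raises the barrier, counted from the reactant at its lowest located minimum, by 1.3 kcal/mol. A second runs from the same starting point: in electronic energy in the gas phase, the change from B3LYP-D3(BJ)/def2-SVP to M06-2X/6-311+G(d,p)//B3LYP-D3(BJ)/def2-SVP raises the barrier, counted from the reactant at its lowest located minimum, by 3.3 kcal/mol. A third remains: in electronic energy in the gas phase, the change from B3LYP-D3(BJ)/def2-SVP to M06-2X/6-31G(d)//B3LYP-D3(BJ)/def2-SVP raises the barrier, counted from the reactant at its lowest located minimum, by 1.7 kcal/mol.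

The step closes with a 0.5 kcal/mol reaction energy at ωB97M-V/def2-TZVP//B3LYP-D3(BJ)/def2-SVP in the gas phase, in electronic energy, between the minima at the two ends of the path. It also shows a -0.5 kcal/mol reaction energy at B3LYP-D3(BJ)/def2-SVP in the gas phase, in electronic energy, between the minima at the two ends of the path.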